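Let us take our time and start with the step on the board: `CCO/[CH:4]=[CH:5]\[CH2:6][O:3][C:7]#[N:2]>>CCO[C@@H:4]([CH:5]=[CH2:6])[N:2]=[C:7]=[O:3]`. The forecaster thought that the six atoms C4, C5, C6, O3, C7 and N2 should form a cyclic array.

As drawn, from left to right, this step is a [3,3]-sigmatropic rearrangement of an allylic cyanate or thiocyanate to an isocyanate or isothiocyanate.

Let us read the drawing slowly. An ethoxy group stands on C4, C4 carries a double bond to C5, C6 is a methylene end joined to O3, and O3 is joined to C7, which has a triple bond to N2. Going across to the product, N2-C4 forms and O3-C6 breaks. C5-C4 drops to a single bond, C6-C5 rises to a double bond, C7-O3 rises to a double bond, and N2-C7 drops to a double bond. That much we can all draw with a marker.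

Now we follow the forecaster. The forecaster reasoned that the isocyanate linkage should be far more stable than the cyanate. It reasoned that a shift this strongly downhill should have its transition state on the reactant side, with both partial bonds long. It expected the ethoxy group on C4 to make the alkene an electron-rich enol ether. It mistakenly expected C4 to be the nucleophilic end reaching toward N2; the nucleophilic carbon of this enol ether is C5. The forecaster argued that the oxygen lone pair would stabilize positive charge at C4 as O3-C6 stretched. The forecaster pictured a transition state with some ion-pair character and a dissociative geometry. It also expected the cyanate carbon C7 to be electron-poor and O3 to take on carbonyl character readily. The forecaster concluded that these effects should lower the barrier and push the forming bond to be long. The forecaster concluded with one figure for the barrier, one distance each for N2-C4 and O3-C6, and an early transition state.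

Now we open the calculation, with one convention on the board ahead of any energy: unless the sentence names something else, read every energy as electronic energy at ωB97M-V/def2-TZVP on geometries from B3LYP-D3(BJ)/def2-SVP in the gas phase and every barrier as measured from the reactant at its lowest located minimum. What separates the two ends of the path? We write down a reaction energy of -23.9 kcal/mol at ωB97M-V/def2-TZVP//B3LYP-D3(BJ)/def2-SVP in the gas phase, in electronic energy, between the reactant and the product, each at its lowest located minimum.

How high is the climb between them? The calculation gives a 13.3 kcal/mol barrier at ωB97M-V/def2-TZVP//B3LYP-D3(BJ)/def2-SVP in the gas phase, in electronic energy, above the reactant at its lowest located minimum. The blind forecast of 19.0 kcal/mol for the barrier in electronic energy above the reactant at its lowest located minimum at ωB97M-V/def2-TZVP//B3LYP-D3(BJ)/def2-SVP in the gas phase proved 5.7 kcal/mol too high.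

Next we go to the geometry and begin with the bond to oxygen. The reactant has O3-C6 at 1.49 Å at the reactant end of the path. The optimised structure has O3-C6 at 2.01 Å at the transition state. The forecast of 2.05 Å for O3-C6 proved 0.04 Å too long, which counts as a hit.

Then we turn to the bond to nitrogen. The product has N2-C4 at 1.46 Å at the product end of the path, and the optimised saddle has N2-C4 at 2.67 Å at the transition state. The forecast of 2.35 Å for N2-C4 proved 0.32 Å too short.

We add a second measure now: by bond order is meant the Wiberg bond order in the IAO basis, by charge the IAO charge, at B3LYP-D3(BJ)/def2-SVP. For the two drawn changes we write O3-C6 with a bond order of 0.36 at the transition state and N2-C4 with a bond order of 0.09. Along the allyl part we write C6-C5 with a bond order of 1.41 and C5-C4 with a bond order of 1.46. On the cyanate part we write C7-O3 with a bond order of 1.47 and N2-C7 with a bond order of 2.45.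

What about the sequence along the path? Along the path O3-C6 changes before N2-C4, and along the path the bonds change in one stage.

How far has each drawn change come? O3-C6 stands at 57% of its change in bond order at the transition state, and N2-C4 stands at 9% of its change in bond order. On average the two forming and breaking bonds stand at 33% of their change in bond order. The blind forecast that the transition state would be early holds: this is an early transition state.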